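What can be settled before any number arrives? The first member is drawn as `C=C/[CH:7]=[CH:4]\[CH:6]=[CH:5]/[CH2:8]c1ccoc1`: C8 carries H8 and a 3-furyl ring, and it is joined to the chain through C5. The second member, `C=C/[CH:7]=[CH:4]\[CH:6]=[CH:5]/[CH2:8]OC(C)(C)C`, has the same chain, with a tert-butoxy group on C8, attached through oxygen. The step itself is drawn as `C=C/[CH:7]=[CH:4]\[CH:6]=[CH:5]/[CH2:8]c1ccoc1>>C=C[CH2:7]/[CH:4]=[CH:6]\[CH:5]=[CH:8]\c1ccoc1` for the first and as `C=C/[CH:7]=[CH:4]\[CH:6]=[CH:5]/[CH2:8]OC(C)(C)C>>C=C[CH2:7]/[CH:4]=[CH:6]\[CH:5]=[CH:8]\OC(C)(C)C` for the second. H8-C8 breaks and H8-C7 forms. C8-C5 rises to a double bond, C5-C6 drops to a single bond, C6-C4 rises to a double bond and C4-C7 drops to a single bond. The one change sits on C8, the atom that loses H8.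

What should that change do? The forecaster reasoned that a 3-furyl ring should spread the character developing at C8 into the ring. It expected the oxygen lone pair of the tert-butoxy group to act on the very bond that breaks. The forecaster judged that this direct donor should outweigh a conjugating ring, and it expected the lower barrier for the tert-butoxy member. The forecaster guessed a definite size for the gap between the two barriers.

What follows is electronic energy at ωB97M-V/def2-TZVP on geometries from B3LYP-D3(BJ)/def2-SVP in the gas phase, with each barrier counted from the reactant at its lowest located minimum, wherever nothing else is named. The blind forecast that the tert-butoxy member would have the lower barrier holds: the barrier in electronic energy above the reactant at its lowest located minimum at ωB97M-V/def2-TZVP//B3LYP-D3(BJ)/def2-SVP in the gas phase for the tert-butoxy member, 36.0 kcal/mol, is lower than that for the 3-furyl member, 39.6 kcal/mol. The blind forecast of 2.0 kcal/mol for the gap by which the tert-butoxy member would lie below the other, both barriers taken in electronic energy above the reactant at its lowest located minimum at ωB97M-V/def2-TZVP//B3LYP-D3(BJ)/def2-SVP in the gas phase, came out 1.6 kcal/mol too small, which counts as a hit. Stated as one difference, the barrier in electronic energy above the reactant at its lowest located minimum at ωB97M-V/def2-TZVP//B3LYP-D3(BJ)/def2-SVP in the gas phase of the tert-butoxy member lies 3.6 kcal/mol below that of the 3-furyl member.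

That leaves the transition states. By bond order is meant the Wiberg bond order in the IAO basis, at B3LYP-D3(BJ)/def2-SVP. How far have H8-C8 and H8-C7 come in each member, and how evenly do the bonds change? The two members are about the same in the mean share of their change in bond order that the two forming and breaking bonds have made, the share of its change in bond order that H8-C7 has made, the share of its change in bond order that H8-C8 has made and the synchronicity, all at the transition state. Where on the path does each saddle point stand? The transition state is central in both members.

What remains to ask is where the step ends. In each product C8-C5 is a double bond, carrying the 3-furyl ring in one member and the oxygen in the other. The reaction energy in electronic energy between the reactant and the product, each at its lowest located minimum at ωB97M-V/def2-TZVP//B3LYP-D3(BJ)/def2-SVP in the gas phase for the tert-butoxy member, -2.4 kcal/mol, is lower than that for the 3-furyl member, -0.3 kcal/mol. A sceptic also wants the barriers from the method that supplied the geometries. The barrier in electronic energy above the reactant at its lowest located minimum at B3LYP-D3(BJ)/def2-SVP in the gas phase for the 3-furyl member, 36.4 kcal/mol, is higher than that for the tert-butoxy member, 33.3 kcal/mol.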